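Two bonds have to change in `ClC(Cl)(Cl)[C:9]([O:2][C@H:6](c1ccc(Br)cc1)[CH:7]=[CH2:3])=[NH:5]>>ClC(Cl)(Cl)[C:9](=[O:2])[NH:5][CH2:3]/[CH:7]=[CH:6]/c1ccc(Br)cc1`: N5-C3 forms and O2-C6 breaks. The drawing demands more than that pair. C9-O2 rises to a double bond and N5-C9 drops to a single bond; along the carbon chain, C6-C7 rises to a double bond and C7-C3 drops to a single bond. As drawn, from left to right, this step is a [3,3]-sigmatropic rearrangement of an allylic imidate to an amide (the Overman type). The reacting atoms form a ring of six atoms at the transition state, in the shape of a chair.

A sceptic stops here and asks what has to be known. How high is this saddle point? One saddle point can be quoted as several numbers, all of them correct. Which kind of energy is meant, then, and where does the count start?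

The terms come first: barriers are counted from the reactant at its lowest located minimum; unless something else is named they are given in electronic energy, in the gas phase, at ωB97M-V/def2-TZVP//B3LYP-D3(BJ)/def2-SVP. The calculation gives this transition state a 32.5 kcal/mol barrier in electronic energy above the reactant at its lowest located minimum at ωB97M-V/def2-TZVP//B3LYP-D3(BJ)/def2-SVP in the gas phase.

Is a bare electronic energy the number to trust? With zero-point energy included, the step shows a 31.4 kcal/mol barrier in electronic energy with zero-point energy above the reactant at its lowest located minimum at ωB97M-V/def2-TZVP//B3LYP-D3(BJ)/def2-SVP in the gas phase. Going from electronic energy to electronic energy with zero-point energy at B3LYP-D3(BJ)/def2-SVP in the gas phase lowers the barrier, counted from the reactant at its lowest located minimum, by 1.1 kcal/mol. The enthalpy is the next thing to check, and it comes out as a 31.0 kcal/mol barrier in enthalpy above the reactant at its lowest located minimum at ωB97M-V/def2-TZVP//B3LYP-D3(BJ)/def2-SVP in the gas phase. Going from electronic energy to enthalpy at B3LYP-D3(BJ)/def2-SVP in the gas phase lowers the barrier, counted from the reactant at its lowest located minimum, by 1.5 kcal/mol.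

The free energy of activation is the difference in Gibbs free energy between the transition state and the reactant, the quantity that enters the rate constant of a step. The plain harmonic treatment brings a 32.7 kcal/mol barrier in free energy (harmonic, 1 atm) above the reactant at its lowest located minimum at ωB97M-V/def2-TZVP//B3LYP-D3(BJ)/def2-SVP in the gas phase. Going from electronic energy to free energy (harmonic, 1 atm) at B3LYP-D3(BJ)/def2-SVP in the gas phase moves the barrier, counted from the reactant at its lowest located minimum, by 0.2 kcal/mol, which counts as about the same. What happens once the low modes get a treatment of their own? Handling them separately yields a 32.0 kcal/mol barrier in free energy (low modes after Grimme, 1 atm) above the reactant at its lowest located minimum at ωB97M-V/def2-TZVP//B3LYP-D3(BJ)/def2-SVP in the gas phase. Going from electronic energy to free energy (low modes after Grimme, 1 atm) at B3LYP-D3(BJ)/def2-SVP in the gas phase moves the barrier, counted from the reactant at its lowest located minimum, by 0.5 kcal/mol, which counts as about the same. The standard state is the remaining setting to examine. Passing to the other standard state, the harmonic treatment gives a 32.7 kcal/mol barrier in free energy (harmonic, 1 M) above the reactant at its lowest located minimum at ωB97M-V/def2-TZVP//B3LYP-D3(BJ)/def2-SVP in the gas phase. With the low modes handled separately once more, the calculation reaches a 32.0 kcal/mol barrier in free energy (low modes after Grimme, 1 M) above the reactant at its lowest located minimum at ωB97M-V/def2-TZVP//B3LYP-D3(BJ)/def2-SVP in the gas phase.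

From where is all this counted? One molecule takes part in the step, so no separated partners enter the count. The minimum at the reactant end of the path is a starting point of its own. Counted from there, the saddle point has a 32.5 kcal/mol barrier in electronic energy above the minimum at the reactant end of the path at ωB97M-V/def2-TZVP//B3LYP-D3(BJ)/def2-SVP in the gas phase.

Where does the step lead? The path has a -23.7 kcal/mol reaction energy in electronic energy between the minima at the two ends of the path at B3LYP-D3(BJ)/def2-SVP in the gas phase. It also has a -19.4 kcal/mol reaction energy in electronic energy between the minima at the two ends of the path at ωB97M-V/def2-TZVP//B3LYP-D3(BJ)/def2-SVP in the gas phase.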